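Student: People quote several numbers for "the barrier" of one step. Which one is it for this reaction?

Tutor: Let us read the reaction as drawn before any number: `c1coc(-[c:2]2nc[cH:6][n:8][n:1]2)c1.COB(OC)[C:9]#[CH:7]>>COB(OC)[c:9]1[c:2](-c2ccco2)nc[cH:6][cH:7]1.[N:8]#[N:1]`. The left-hand molecule has a six-membered ring with three nitrogen atoms, and a furan ring is attached to that ring. N1 and N8 stand side by side in the ring. C2, next to N1, carries the furan ring, and C6, next to N8, carries hydrogen. The partner is an alkyne: C9 carries the boron atom with its two methoxy groups, and C7 carries hydrogen. Two bonds must form, C2-C9 and C6-C7. Two must break, C2-N1 and N8-C6, and N1 and N8 leave as dinitrogen.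

As drawn, from left to right, this step is a Diels-Alder reaction of a triazine or pyridazine with an alkyne in which dinitrogen leaves in the same kinetic step. From the saddle point the path followed at this level leads down to the aromatic ring and dinitrogen and passes the bicyclic adduct's geometry without stopping at a minimum.

So there is one saddle point, and your question becomes a set of smaller ones. How high does it stand above the separated molecules? What happens to that height as the kind of energy changes? Where does the step end?

We need a convention first: energies are given in electronic energy at ωB97M-V/def2-TZVP//B3LYP-D3(BJ)/def2-SVP in the gas phase and a barrier is counted from the separated molecules, unless something else is named. On that footing the saddle point has a barrier that comes to 20.4 kcal/mol above the separated molecules, in electronic energy at ωB97M-V/def2-TZVP//B3LYP-D3(BJ)/def2-SVP in the gas phase.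

What does zero-point energy do to this? The calculation has a barrier that comes to 21.2 kcal/mol above the separated molecules, in electronic energy with zero-point energy at ωB97M-V/def2-TZVP//B3LYP-D3(BJ)/def2-SVP in the gas phase.

And enthalpy? Next comes a barrier that comes to 20.6 kcal/mol above the separated molecules, in enthalpy at ωB97M-V/def2-TZVP//B3LYP-D3(BJ)/def2-SVP in the gas phase.

The free energy of activation is the free energy of the saddle point minus that of the separated molecules in their standard state. For this step the computed value is a barrier that comes to 35.7 kcal/mol above the separated molecules, in free energy (harmonic, 1 atm) at ωB97M-V/def2-TZVP//B3LYP-D3(BJ)/def2-SVP in the gas phase.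

The treatment of the low modes is the next choice. With that change the saddle point has a barrier that comes to 36.2 kcal/mol above the separated molecules, in free energy (low modes after Grimme, 1 atm) at ωB97M-V/def2-TZVP//B3LYP-D3(BJ)/def2-SVP in the gas phase.

The standard state remains. Changing it gives a barrier that comes to 34.3 kcal/mol above the separated molecules, in free energy (low modes after Grimme, 1 M) at ωB97M-V/def2-TZVP//B3LYP-D3(BJ)/def2-SVP in the gas phase. Its harmonic counterpart is a barrier that comes to 33.8 kcal/mol above the separated molecules, in free energy (harmonic, 1 M) at ωB97M-V/def2-TZVP//B3LYP-D3(BJ)/def2-SVP in the gas phase.

So each of these numbers is the barrier, provided you name its kind of energy and its standard state.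

Where does the step lead? The products are `COB(OC)c1cccnc1-c1ccco1` and `N#N`. The step has a reaction energy of -90.9 kcal/mol between the minima at the two ends of the path, in electronic energy at ωB97M-V/def2-TZVP//B3LYP-D3(BJ)/def2-SVP in the gas phase. The path has a reaction energy of -87.5 kcal/mol between the minima at the two ends of the path, in electronic energy at B3LYP-D3(BJ)/def2-SVP in the gas phase.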